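The two molecules that meet are the diene `C/[CH:9]=[CH:1]/[CH:4]=[CH2:5]` and the aldehyde `CCC[CH:7]=[O:8]`. A methyl group stands on the diene terminus C9, while the other terminus, C5, is an unsubstituted methylene end. A propyl chain stands on the carbonyl carbon C7, and its partner O8 bears no group. C1 and C4 are the two inner carbons of the diene.

Each path closes a six-membered ring by forming two bonds, one to C7 and one to O8, and the fork lies in which diene terminus meets which atom. On the meta route C5 bonds to C7 and C9 bonds to O8, as drawn in `C/[CH:9]=[CH:1]/[CH:4]=[CH2:5].CCC[CH:7]=[O:8]>>CCC[C@H:7]1[CH2:5][CH:4]=[CH:1][C@@H:9](C)[O:8]1`. On the ortho route C9 bonds to C7 and C5 bonds to O8, as drawn in `C/[CH:9]=[CH:1]/[CH:4]=[CH2:5].CCC[CH:7]=[O:8]>>CCC[C@H:7]1[C@H:9](C)[CH:1]=[CH:4][CH2:5][O:8]1`. In a meta product O8 lies between the carbons that bear the propyl and methyl groups, as in `CCC[C@H:7]1[CH2:5][CH:4]=[CH:1][C@@H:9](C)[O:8]1`; in an ortho product those two carbons are directly bonded, as in `CCC[C@@H:7]1[O:8][CH2:5][CH:4]=[CH:1][C@H:9]1C`. On either route C7-O8 drops to a single bond, C1-C4 rises to a double bond, and C4-C5 and C1-C9 drop to single bonds. Each route comes in two shapes, endo and exo, with the propyl group as the reference, which gives four paths from the same two molecules.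

From the structures, the methyl group on C9 would be expected to make C5 the most nucleophilic diene carbon. The forecaster reasoned that C7 would be the electron-poor end of the carbonyl and that the best match would pair C5 with C7 and C9 with O8. It reasoned that the ortho paths would be mismatched and would forge a bond between the two substituted carbons. The forecaster thought that a plain propyl chain would gain nothing in the endo position and that exo would be preferred on each route. The forecaster expected that the barriers would rise in the order exo meta, endo meta, exo ortho, endo ortho.

Unless something else is named, an energy here is an electronic energy at ωB97M-V/def2-TZVP on geometries from B3LYP-D3(BJ)/def2-SVP in the gas phase and a barrier is counted from the separated molecules. The blind forecast that the barriers would rise in the order the exo meta path, the endo meta path, the exo ortho path and the endo ortho path does not hold: in rising order of the barrier in electronic energy above the separated molecules at ωB97M-V/def2-TZVP//B3LYP-D3(BJ)/def2-SVP in the gas phase: the endo meta path, 23.8 kcal/mol, and the exo meta path, 24.8 kcal/mol, about the same; the endo ortho path, 27.5 kcal/mol; the exo ortho path, 29.4 kcal/mol.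

Within the meta pair, the barrier in electronic energy above the separated molecules at ωB97M-V/def2-TZVP//B3LYP-D3(BJ)/def2-SVP in the gas phase of the endo meta path and that of the exo meta path lie 1.0 kcal/mol apart, which counts as about the same. The endo meta path and the exo meta path lie too close to name a winner. Across the routes, the barrier in electronic energy above the separated molecules at ωB97M-V/def2-TZVP//B3LYP-D3(BJ)/def2-SVP in the gas phase of the endo meta path lies 3.7 kcal/mol below that of the endo ortho path. In the same way, the barrier in electronic energy above the separated molecules at ωB97M-V/def2-TZVP//B3LYP-D3(BJ)/def2-SVP in the gas phase of the endo meta path lies 5.6 kcal/mol below that of the exo ortho path. The series covers a range of 5.6 kcal/mol between the lowest and the highest value of the barrier in electronic energy above the separated molecules at ωB97M-V/def2-TZVP//B3LYP-D3(BJ)/def2-SVP in the gas phase in the series.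

By bond order is meant the Wiberg bond order in the IAO basis, by charge the IAO charge, at B3LYP-D3(BJ)/def2-SVP. How far have the new bonds come at each saddle point? The endo meta structure shows 2.01 Å for C5-C7 and 2.07 Å for C9-O8 at the transition state of the endo meta path, and at the transition state of the endo meta path, C5-C7 is further along than C9-O8. Next comes 2.04 Å for C5-C7 and 2.07 Å for C9-O8 at the transition state of the exo meta path. The ortho pair shows 2.06 Å for C9-C7 and 1.99 Å for C5-O8 at the transition state of the endo ortho path and 2.12 Å for C9-C7 and 1.97 Å for C5-O8 at the transition state of the exo ortho path. The transition state is central in all four paths.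

The charges at the diene ends are the next question. Among these ends stand C5 with a charge of -0.29 e at the transition state of the endo meta path and C9 with a charge of 0.03 e. The same two carbons appear as C5 with a charge of -0.29 e at the transition state of the exo meta path and C9 with a charge of 0.04 e. On the ortho route the calculation has C9 with a charge of -0.13 e at the transition state of the endo ortho path and C5 with a charge of -0.13 e. Its exo partner has C9 with a charge of -0.14 e at the transition state of the exo ortho path and C5 with a charge of -0.12 e.

The products come next. The calculation assigns a reaction energy on the endo meta path of -28.0 kcal/mol in electronic energy between the separate, relaxed molecules of the two sides at ωB97M-V/def2-TZVP//B3LYP-D3(BJ)/def2-SVP in the gas phase. Beside it stands a reaction energy on the exo meta path of -27.0 kcal/mol in electronic energy between the separate, relaxed molecules of the two sides at ωB97M-V/def2-TZVP//B3LYP-D3(BJ)/def2-SVP in the gas phase. The ortho route begins with a reaction energy on the endo ortho path of -24.8 kcal/mol in electronic energy between the separate, relaxed molecules of the two sides at ωB97M-V/def2-TZVP//B3LYP-D3(BJ)/def2-SVP in the gas phase. The fourth value is a reaction energy on the exo ortho path of -25.0 kcal/mol in electronic energy between the separate, relaxed molecules of the two sides at ωB97M-V/def2-TZVP//B3LYP-D3(BJ)/def2-SVP in the gas phase. Does the reaction energy go along with the barrier here?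

Among the four paths, in every pair that differs in both, the lower barrier in electronic energy above the separated molecules at ωB97M-V/def2-TZVP//B3LYP-D3(BJ)/def2-SVP in the gas phase goes with the lower reaction energy between the separate, relaxed molecules of the two sides; in one further pair the barrier differs though the reaction energy does not.

Now the charge on the carbonyl oxygen. In rising order of the charge on O8 at the transition state: the endo meta path, -0.48 e, and the exo meta path, -0.47 e, about the same; the endo ortho path, -0.44 e, and the exo ortho path, -0.43 e, about the same. Does this charge at the transition state go along with the barrier here?

Among the four paths, in every pair that differs in both, the lower barrier in electronic energy above the separated molecules at ωB97M-V/def2-TZVP//B3LYP-D3(BJ)/def2-SVP in the gas phase goes with the more negative charge on O8 at the transition state; in one further pair the barrier differs though that charge does not.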